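On seeing `CC(=O)[C:5](C)=[N+:7]=[N-:4].FC[C:9]#[CH:6]>>CC(=O)[C@:5]1(C)[N:7]=[N:4][C:9](CF)=[CH:6]1` the forecaster reasoned that the diazo compound would act as the dipole and the alkyne as the dipolarophile. As drawn, from left to right, this step is a 1,3-dipolar cycloaddition of a diazo compound to an alkyne. Partner A is `CC(=O)[C:5](C)=[N+:7]=[N-:4]`, which bears N4, C5 and N7, and partner B is `[CH:6]#[C:9]CF`, which bears C6 and C9. In the drawing, C5 carries the acetyl group and a methyl group and is doubly bonded to N7, which is in turn bonded to the terminal nitrogen N4. C6 is the terminal alkyne carbon and holds its hydrogen, while C9 is the internal alkyne carbon and bears the fluoromethyl group. C5-C6 and N4-C9 form, C5-N7 drops to a single bond, C6-C9 drops to a double bond, and the product ring holds five atoms in the sequence C5, N7, N4, C9, C6. The acetyl and methyl groups stay on C5, and the fluoromethyl group stays on C9.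

The forecaster reasoned that the acetyl group would withdraw electron density from the dipole and lower its occupied frontier orbital. It reasoned that this would slow the normal-demand interaction with the alkyne. The fluoromethyl group was expected to help the acceptor role of the alkyne a little. The forecaster judged that neither frontier-orbital pairing would be strongly favoured. It inferred that the barrier would stand above that of a simple diazoalkane with a plain alkyne. The forecaster expected C5 to carry the larger coefficient of the donor orbital of the dipole and C6 the larger coefficient of the acceptor orbital of the alkyne. It concluded that C5-C6 should be the shorter of the two forming bonds at the transition state. The forecaster pictured both forming bonds as still distant from their final lengths in the ring and the alkyne as only beginning to bend. It concluded that the transition state should be central.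

The optimised saddle point has a single imaginary frequency of 455i cm-1, and the path has a single stage. Its geometry places C5-C6 measuring 2.18 Å at the transition state. The forecast of 2.25 Å for C5-C6 is 0.07 Å longer than the calculated value and counts as a hit. The second forming bond appears with N4-C9 measuring 2.30 Å. The forecast of 2.45 Å for N4-C9 is 0.15 Å longer than the calculated value and counts as a hit. The closed ring contains C5-C6 measuring 1.50 Å at the product end of the path and N4-C9 measuring 1.43 Å.

The electronic structure of the saddle point comes next, and the charges are IAO charges and the bond orders are of Wiberg's kind, in the IAO basis, at B3LYP-D3(BJ)/def2-SVP. The forming bonds show a C5-C6 bond order of 0.32 at the transition state and an N4-C9 bond order of 0.26. Within the partners the computed values are a C5-N7 bond order of 1.24, a C6-C9 bond order of 2.52 and an N7-N4 bond order of 2.28. C5-C6 has covered 32% of the way to its product bond order, and N4-C9 has covered 23% of the way to its product bond order. On average the two forming bonds stand at 27% of their change in bond order. As to the look of the transition state, the blind forecast that the transition state would be central does not hold: the saddle point is early. The same structure has a synchronicity of 0.85 at the transition state. In the motion across the saddle, C5-C6 makes up 61% of the stretching of the two forming bonds in the imaginary mode, and N4-C9 makes up 39% of the stretching of the two forming bonds in the imaginary mode. At one end of the new C5-C6 bond the path shows C5 with a charge of -0.10 e at the reactant end of the path, then C5 with a charge of 0.00 e at the transition state. At one end of the new N4-C9 bond it shows N4 with a charge of -0.12 e at the reactant end of the path, then N4 with a charge of -0.09 e at the transition state.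

The energies remain. Unless the sentence names something else, read every energy as electronic energy at ωB97M-V/def2-TZVP on geometries from B3LYP-D3(BJ)/def2-SVP in the gas phase and every barrier as measured from the complex of the two partners. Among the frontier orbitals, the gap from the HOMO of partner B to the LUMO of partner A at B3LYP-D3(BJ)/def2-SVP, 5.8 eV, is smaller than the gap from the HOMO of partner A to the LUMO of partner B at B3LYP-D3(BJ)/def2-SVP, 6.6 eV. On the cost of reaching the saddle point, the electronic distortion energy of partner A at B3LYP-D3(BJ)/def2-SVP in the gas phase, 19.3 kcal/mol, is larger than that of partner B, 8.7 kcal/mol. Between the partners the calculation then finds an electronic interaction energy of -17.4 kcal/mol between the two distorted partners at the transition state at B3LYP-D3(BJ)/def2-SVP in the gas phase. The 19.3 kcal/mol of electronic energy to distort partner A, the 8.7 kcal/mol of electronic energy to distort partner B and the electronic interaction energy of -17.4 kcal/mol between them add up to the barrier of 10.6 kcal/mol in electronic energy above the separated molecules at B3LYP-D3(BJ)/def2-SVP in the gas phase. The ring closure as a whole comes with a reaction energy that comes to -47.3 kcal/mol in electronic energy between the minima at the two ends of the path at ωB97M-V/def2-TZVP//B3LYP-D3(BJ)/def2-SVP in the gas phase. The step itself carries a barrier of 18.1 kcal/mol in electronic energy above the complex of the two partners at ωB97M-V/def2-TZVP//B3LYP-D3(BJ)/def2-SVP in the gas phase. The blind forecast of 19.0 kcal/mol for the barrier in electronic energy above the complex of the two partners at ωB97M-V/def2-TZVP//B3LYP-D3(BJ)/def2-SVP in the gas phase lies 0.9 kcal/mol over the calculated value and counts as a hit.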